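Which groups sit on the reacting atoms of `COC(=O)[CH:9]=[N+:5]=[N-:1].C[C:7](C1CC1)=[S:3]>>COC(=O)[C@H:9]1[N:5]=[N:1][C@@:7](C)(C2CC2)[S:3]1`? In the diazo compound, C9 carries a methyl ester group and one hydrogen and is double-bonded to N5, which leads on to the terminal N1. N5 bears a positive formal charge and N1 a negative one. In the thiocarbonyl compound, C7 carries a methyl group and a cyclopropyl ring and is double-bonded to S3.

The step drawn here, read from left to right, is a 1,3-dipolar cycloaddition of a diazo compound to a thiocarbonyl group.

Which bonds change, and between which atoms? Two bonds form: C9-S3 and N1-C7. C9-N5 drops to a single bond, and S3-C7 drops to a single bond.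

What is new in the product? It holds a five-membered ring of C9, N5, N1, C7 and S3, in which S3 bridges C9 and C7. N5 and N1 no longer bear a formal charge. C9 and C7 are now stereocentres, each with four different substituents.

Both barriers are electronic energies in the gas phase, counted from the separated molecules, on geometries from B3LYP-D3(BJ)/def2-SVP.

Between B3LYP/def2-SVP and B3LYP-D3(BJ)/def2-SVP this step's barrier moves by -8.9 kcal/mol: from 15.8 kcal/mol to 6.9 kcal/mol.

The class's own record, 41 steps computed alike: a median move of -8.4 kcal/mol, eight of ten from -9.2 kcal/mol to -6.5 kcal/mol: this step lies inside that span.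

The barrier at B3LYP/def2-SVP with the class's median added came within 1.9 kcal/mol of the barrier at B3LYP-D3(BJ)/def2-SVP in eight of ten or more of these steps: allow for as much on a next step of the class.

Left as it stands, this step's 15.8 kcal/mol at B3LYP/def2-SVP lies 8.9 kcal/mol from its barrier at B3LYP-D3(BJ)/def2-SVP; with the median added the sum reads 7.4 kcal/mol and misses by 0.5 kcal/mol: within the allowance.

This step is one of the 41 steps counted.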